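Two bonds have to be made in `Clc1cccc([N:9]=[N+:1]=[N-:2])c1.CC(=O)[C:6]#[CH:8]>>CC(=O)[c:6]1[n:9](-c2cccc(Cl)c2)[n:1][n:2][cH:8]1`: N9-C6 and N2-C8. Nothing is cut off either molecule: every atom of `[N-:2]=[N+:1]=[N:9]c1cccc(Cl)c1` and of `[CH:8]#[C:6]C(C)=O` stays in the product. N9 is the azide nitrogen that carries the chlorophenyl ring, and N2 is the terminal nitrogen of the azide chain. C6 is the alkyne carbon that carries the acetyl group, and C8 is the alkyne carbon with the hydrogen. The product carries a five-membered ring of three nitrogens and two carbons, with the acetyl group and the chlorophenyl ring on neighbouring atoms.

The step drawn here, read from left to right, is a 1,3-dipolar cycloaddition of an azide to an alkyne.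

A barrier in a paper is always a barrier at some level. The saddle point and the minima on both sides were optimised at B3LYP-D3(BJ)/def2-SVP, and every other level here is a single point on those geometries. What happens to the barrier when only the basis set is changed? What happens when another functional comes in? How high is the barrier at each level, and what is the reaction energy at each?

Read every energy as electronic energy at B3LYP-D3(BJ)/def2-SVP in the gas phase unless the sentence names something else, and every barrier as measured from the separated molecules.

Start with the basis sets, one after another. Going from B3LYP-D3(BJ)/def2-SVP to B3LYP-D3(BJ)/6-31G(d)//B3LYP-D3(BJ)/def2-SVP, in electronic energy in the gas phase, lowers the barrier, counted from the separated molecules, by 1.7 kcal/mol. On to the second basis set: going from B3LYP-D3(BJ)/def2-SVP to B3LYP-D3(BJ)/def2-TZVP//B3LYP-D3(BJ)/def2-SVP, in electronic energy in the gas phase, raises the barrier, counted from the separated molecules, by 3.5 kcal/mol. Then comes the change of functional on the basis set of the geometry's own level: going from B3LYP-D3(BJ)/def2-SVP to ωB97X-D/def2-SVP//B3LYP-D3(BJ)/def2-SVP, in electronic energy in the gas phase, raises the barrier, counted from the separated molecules, by 4.4 kcal/mol.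

With those shifts in hand, the barriers themselves can be written down, each beside the name of its level. The barrier in electronic energy above the separated molecules in the gas phase, always with the saddle point and the minima on both sides as optimised at B3LYP-D3(BJ)/def2-SVP, comes to 10.6 kcal/mol at B3LYP-D3(BJ)/def2-SVP, 8.9 kcal/mol at B3LYP-D3(BJ)/6-31G(d), 14.1 kcal/mol at B3LYP-D3(BJ)/def2-TZVP and 15.0 kcal/mol at ωB97X-D/def2-SVP.

Now the other end of the path, the product set against the starting molecules. The calculation starts from a reaction energy of -72.9 kcal/mol in electronic energy between the separate, relaxed molecules of the two sides at B3LYP-D3(BJ)/def2-SVP in the gas phase. Next stands a reaction energy of -74.7 kcal/mol in electronic energy between the separate, relaxed molecules of the two sides at B3LYP-D3(BJ)/6-31G(d)//B3LYP-D3(BJ)/def2-SVP in the gas phase. The second basis set brings a reaction energy of -64.9 kcal/mol in electronic energy between the separate, relaxed molecules of the two sides at B3LYP-D3(BJ)/def2-TZVP//B3LYP-D3(BJ)/def2-SVP in the gas phase. The change of functional carries a reaction energy of -79.2 kcal/mol in electronic energy between the separate, relaxed molecules of the two sides at ωB97X-D/def2-SVP//B3LYP-D3(BJ)/def2-SVP in the gas phase.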